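`C[C:7]1(C)O[C:4](N)=[CH:2][C:8]1=[O:3]`

Two bonds carry the skeletal change in this rearrangement: C7-C4 forms and C7-C8 breaks. The reactant `C[C:7]1(C)O[C:4](N)=[CH:2][C:8]1=[O:3]` is a five-membered ring in which C7, the carbon that bears the two methyl groups, is joined to the ring oxygen on one side and to the carbonyl carbon C8 on the other. C4, which bears the amino group, lies on the opposite side of that same oxygen and is drawn with a double bond to C2. In the product `C[C:7]1(C)O[C:4]1(N)[CH:2]=[C:8]=[O:3]`, C7 has left C8 and is attached to C4, so C7, the oxygen and C4 now make up a three-membered ring. In the drawn structures C4-C2 drops to a single bond and C8-C2 rises to a double bond. C8 keeps its double bond to O3, and the chain from C2 through C8 to O3 hangs from the small ring as a side arm. At the saddle point the reacting atoms form a ring of four atoms.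

All stationary points were optimised at B3LYP-D3(BJ)/def2-SVP in the gas phase; every other level discussed below is a single point on those structures. What remains open is a matter of numbers. How high is the barrier for moving C7 from one carbon to another? What does the product cost relative to the reactant? By how many kcal/mol do these values move when the level is changed?

On convention, barriers are counted from the minimum at the reactant end of the path; unless something else is named they are given in electronic energy, in the gas phase, at B3LYP-D3(BJ)/def2-SVP. For the migration of C7 the calculation gives a barrier of 77.3 kcal/mol in electronic energy above the minimum at the reactant end of the path at B3LYP-D3(BJ)/def2-SVP in the gas phase. The product side comes out with a reaction energy of 49.6 kcal/mol in electronic energy between the minima at the two ends of the path at B3LYP-D3(BJ)/def2-SVP in the gas phase.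

The nearest relative by name is the same method with its dispersion term removed. Here the result is a barrier of 77.4 kcal/mol in electronic energy above the minimum at the reactant end of the path at B3LYP/def2-SVP//B3LYP-D3(BJ)/def2-SVP in the gas phase, accompanied by a reaction energy of 49.2 kcal/mol in electronic energy between the minima at the two ends of the path at B3LYP/def2-SVP//B3LYP-D3(BJ)/def2-SVP in the gas phase. As to the correction itself, at B3LYP-D3(BJ)/def2-SVP, in electronic energy, the D3(BJ) dispersion term moves the barrier, counted from the minimum at the reactant end of the path, by 0.1 kcal/mol, which counts as about the same.

The remaining level differs from the geometry's own in both parts of its name. It yields a barrier of 76.7 kcal/mol in electronic energy above the minimum at the reactant end of the path at M06-2X/def2-TZVP//B3LYP-D3(BJ)/def2-SVP in the gas phase, and alongside it a reaction energy of 44.1 kcal/mol in electronic energy between the minima at the two ends of the path at M06-2X/def2-TZVP//B3LYP-D3(BJ)/def2-SVP in the gas phase. For the barrier, in electronic energy in the gas phase, the change from B3LYP-D3(BJ)/def2-SVP to M06-2X/def2-TZVP//B3LYP-D3(BJ)/def2-SVP moves the barrier, counted from the minimum at the reactant end of the path, by 0.6 kcal/mol, which counts as about the same.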